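Bonds to make and break in `C1CC1[C:7](C1CC1)=[S+:9][O-:1].C[C:5]#[C:2]Br>>C[C:5]1=[C:2](Br)[C:7](C2CC2)(C2CC2)[S:9][O:1]1`: C7-C2 and O1-C5 form, C7-S9 drops to a single bond, and C2-C5 is triple on the left and double on the right. The step drawn here, read from left to right, is a 1,3-dipolar cycloaddition of a sulfine (a thiocarbonyl oxide) to an alkyne. Left side first. The sulfine `[O-:1][S+:9]=[C:7](C1CC1)C1CC1` has S9 in the middle, with a formal plus charge, double-bonded to C7 and single-bonded to O1, which carries the formal minus charge. C7 bears two cyclopropyl rings, each attached through one ring carbon. The alkyne `C[C:5]#[C:2]Br` is a three-carbon chain with a methyl group on C5 and a bromine atom on C2. Right side: `C[C:5]1=[C:2](Br)[C:7](C2CC2)(C2CC2)[S:9][O:1]1` is one neutral molecule built on a five-membered ring that runs O1, S9, C7, C2, C5 and back to O1. Note the orientation: the bromine-bearing carbon is bonded to C7, and the methyl-bearing carbon is bonded to O1. C7 has three neighbours on the left and four on the right, with C2 as the new one. O1 is terminal on the left; on the right its neighbours are S9 and C5. The geometries come from B3LYP-D3(BJ)/def2-SVP and stay the same at both levels; a reaction energy is the difference between the separate, relaxed molecules of the two sides; the comparison is of electronic energies in the gas phase. For this step the calculation gives a reaction energy of -63.8 kcal/mol at B3LYP-D3(BJ)/def2-SVP and of -54.6 kcal/mol at ωB97M-V/def2-TZVP; that is a shift of +9.2 kcal/mol. For this class (679 counted steps), the median shift is +11.6 kcal/mol, with eight of ten between +9.0 kcal/mol and +13.7 kcal/mol; this step is among those counted and lies inside that span. As to a further step of the class, its reaction energy at B3LYP-D3(BJ)/def2-SVP plus 11.6 kcal/mol stands for the one at ωB97M-V/def2-TZVP, usually to within 2.6 kcal/mol (how far the span above reaches from its median); the margin is on the shift between the two levels alone, not on how accurate either level is. Worked on this step, -63.8 kcal/mol plus 11.6 kcal/mol makes -52.2 kcal/mol, where ωB97M-V/def2-TZVP gives -54.6 kcal/mol, 2.4 kcal/mol away, inside the margin.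

How often such an estimate holds was counted on some computed cases of the class; for further cases it may hold less often.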